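`N#Cc1cccc([C:5]2=[C:10](Cl)[C:7](=[O:6])[C:8](=[O:4])[O:2]2)c1>>N#Cc1cccc([C:5]([C:10](Cl)=[C:7]=[O:6])=[O:2])c1.[C-:8]#[O+:4]`

`CC(C)[C:5]1=[C:10](Cl)[C:7](=[O:6])[C:8](=[O:4])[O:2]1>>CC(C)[C:5]([C:10](Cl)=[C:7]=[O:6])=[O:2].[C-:8]#[O+:4]`

The pair shown is made of two reactions of a single class: from left to right as drawn, a loss of carbon monoxide from a furan-2,3-dione to an alpha-oxoketene each time.

The 3-cyanophenyl member and the isopropyl member differ in one group, the one on C5. On the left-hand side, each reaction has one molecule: a five-membered ring of four carbon atoms and one oxygen atom, carrying two neighbouring carbonyl groups, a chlorine atom and the varied group. On the right-hand side, each has two molecules: an open-chain alpha-oxoketene carrying the varied group, and carbon monoxide.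

The bond changes are the same in both members. O2-C8 and C8-C7 are gone on the right-hand side. No pair of atoms is bonded there that is unbonded on the left-hand side. C8 and O4 are the carbon monoxide, and C8-O4 rises to a triple bond. The remaining chain runs O2, C5, C10, C7, O6. In it, O2-C5 rises to a double bond, which makes C5 a ketone carbon. C10-C5 drops to a single bond, and C7-C10 rises to a double bond, the carbon-carbon bond of the ketene.

On both sides the varied group is bonded directly to C5, an atom whose bonds change, and C5 stands next to O2, one end of a broken bond. In the 3-cyanophenyl member, a carbon of the benzene ring is the point of attachment, and the cyano group stands further off, at a meta position of that ring. In the isopropyl member, the central carbon of the isopropyl group is the point of attachment.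

Lower means further towards the negative; at 1.0 kcal/mol or less apart, two reaction energies are too close to call; right-hand side less left-hand side, taken between the separate, relaxed molecules of the two sides: that is either member's reaction energy; the same structures, those optimised at B3LYP-D3(BJ)/def2-SVP, are used at both levels; only the level changes; the reaction energies stay electronic and in the gas phase.

The reaction energies at B3LYP-D3(BJ)/def2-SVP are 27.8 kcal/mol (the 3-cyanophenyl member) and 25.3 kcal/mol (the isopropyl member): a difference of 2.5 kcal/mol, and the isopropyl member lies lower.

At B3LYP-D3(BJ)/def2-TZVP the reaction energy of the 3-cyanophenyl member is 21.2 kcal/mol and that of the isopropyl member 19.7 kcal/mol: the isopropyl member is lower in reaction energy by 1.5 kcal/mol.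

The difference, the isopropyl member's reaction energy less the 3-cyanophenyl member's, is itself a reaction energy: that of a formal exchange, the isopropyl member's reaction run forwards and the 3-cyanophenyl member's run backwards.

The 3-cyanophenyl member's reaction energy shifts by -6.6 kcal/mol between B3LYP-D3(BJ)/def2-SVP and B3LYP-D3(BJ)/def2-TZVP; the isopropyl member's shifts by -5.6 kcal/mol; with its sign, the difference is -2.5 kcal/mol before and -1.5 kcal/mol after the change, 1.0 kcal/mol apart.

Within the class (345 counted pairs from 238 reactions), 0.3 kcal/mol is the median size of a difference's change, 6.5 kcal/mol that of a reaction energy's shift; in eight pairs out of ten the change is 0.7 kcal/mol or less; a lower member is named at B3LYP-D3(BJ)/def2-SVP in 200 pairs; at B3LYP-D3(BJ)/def2-TZVP that member stays lower in 190, gives way in none, and the call is too close in 10; this pair is part of that count.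

On a further pair from this class, the difference at B3LYP-D3(BJ)/def2-SVP is kept as the estimate at B3LYP-D3(BJ)/def2-TZVP, with 0.7 kcal/mol either way covering eight cases out of ten; the lower member stays the lower in 190 of 200 pairs that can be ranked; one reaction energy alone shifts by 6.5 kcal/mol in the median, at least double the 0.3 kcal/mol of a difference; agreement between the two settings is counted; the accuracy of either level is a separate matter.

This pair's own difference changes by 1.0 kcal/mol between the two settings, outside the rule's 0.7 kcal/mol; the ranking is the same both times: the isopropyl member lies lower at B3LYP-D3(BJ)/def2-SVP and at B3LYP-D3(BJ)/def2-TZVP.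

How often such an estimate holds was counted on some computed cases of the class; for further cases it may hold less often.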